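How far along its path does the saddle point of this step lie, and where does that place the step among the others of its class?

As drawn in `C[C@@:7]12[C@H](C(=O)C(F)(F)F)C[C@@H:3]([N:1]=[N:6]1)[N:8]=[N:4]2>>C[C:7]1=[N:6][N:1]=[CH:3]C[C@H]1C(=O)C(F)(F)F.[N:8]#[N:4]`, C7 bears a methyl group and C3 bears a hydrogen. The carbon neighbour of C7 carries a hydrogen and a trifluoroacetyl group, whose carbonyl carbon is attached to a trifluoromethyl group. The carbon neighbour of C3 is a methylene group, and this methylene carbon is bonded to the carbon with the trifluoroacetyl group. The trifluoroacetyl group therefore stands next to C7, and C3 has only the methylene group as its carbon neighbour. No atom in the drawing has a formal charge.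

As drawn, from left to right, this step is a retro-Diels-Alder loss of dinitrogen from the bicyclic adduct of an azine and an alkene.

The reactant `C[C@:7]12[N:6]=[N:1][C@H:3](C[C@H]1C(=O)C(F)(F)F)[N:8]=[N:4]2` has C7 and C3 as its bridgeheads, and three links of two atoms join them. One link is N6 and N1, double bonded to each other. The second is N4 and N8, also double bonded to each other. The third is the pair of carbons named above. Any two of these links close a six-membered ring with the bridgeheads.

Two bonds break, C7-N4 and N8-C3. These cuts free the link of N4 and N8 as `[N:8]#[N:4]`, and N4-N8, double in the reactant, is the triple bond of that molecule. The other six ring atoms, C7, N6, N1, C3, the methylene carbon and the carbon with the trifluoroacetyl group, stay joined as the single six-membered ring of `C[C:7]1=[N:6][N:1]=[CH:3]C[C@H]1C(=O)C(F)(F)F`. In that ring C7-N6 rises to a double bond, C3-N1 rises to a double bond, and N1-N6 drops to a single bond. The ring of the product thus holds two carbon-nitrogen double bonds on either side of a nitrogen-nitrogen single bond. C7 keeps its methyl group and C3 keeps its hydrogen, and the trifluoroacetyl group stays on its carbon, bonded to C7 in the reactant and in the product.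

How far have C7-N4 and N8-C3 come at the saddle point, and how does this step compare with its class?

How far a bond has come means the share that it has made of its change in Wiberg bond order between the path's two ends; energies are electronic, at B3LYP-D3(BJ)/def2-SVP, in the gas phase, counted from the minimum at the reactant end of the path. 9.3 kcal/mol up to the saddle point, -37.4 kcal/mol from end to end of the path. At the saddle point C7-N4 measures 1.83 Å (bond order 0.55) and N8-C3 measures 1.79 Å (bond order 0.58). On the mean the two breaking bonds have come 42% of their way at the saddle point; the 376 steps of its class computed alike show a median of 39%, eight of ten between 36% and 42%: this step lies at the upper edge of that span, within a point of its end. Cut in two at their median reaction energy, -35.3 kcal/mol, these steps stand so: the more downhill half has its saddle points at a median of 38%, the other half at 39%: within a point of each other: in this class the two halves do not part; this step is of the more downhill half. Three classes computed alike, in the order of their median reaction energies, each with that median and with the median of how far the bonds have come at its saddle points: this step's own class, 376 steps: -35.3 kcal/mol, 39%; 246 steps of the kind a retro-Diels-Alder loss of carbon dioxide from the bicyclic adduct of a 2-pyrone and an alkene: -9.5 kcal/mol, 54%; 110 steps of the kind a Chugaev elimination: +5.0 kcal/mol, 46%. On a next step of this step's class allow for 3 points to either side of the class's median: eight of ten or more of its steps lie within that.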